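`CC[C@@:6]1(CC#N)[CH2:3][C:8](=O)[O:1]1`

An ethyl group and a cyanomethyl group sit on C6 of the reactant, next to the ring oxygen O1 and the ring methylene C3, in the step `CC[C@@:6]1(CC#N)[CH2:3][C:8](=O)[O:1]1>>CC[C:6](CC#N)=[CH2:3].O=[C:8]=[O:1]`. As drawn, from left to right, this step is a loss of carbon dioxide from a beta-lactone ([2+2] cycloreversion to an alkene). The reactant, `CC[C@@:6]1(CC#N)[CH2:3][C:8](=O)[O:1]1`, contains a four-membered ring that runs C6, C3, C8, O1 and back to C6. C6 carries four different groups, namely the ethyl group, the cyanomethyl group, C3 and O1, and the drawing gives this stereocentre one configuration. C3 is a ring methylene with two hydrogens, bonded to C6 and to C8. C8 is the carbonyl carbon of the ring: it carries an exocyclic oxygen by a double bond and is singly bonded to O1 and to C3. O1 joins C8 to C6, so the ring contains an ester linkage. The cyano group stands at the end of the cyanomethyl group, joined to C6 through one methylene. As drawn, its carbon-nitrogen triple bond is the same on both sides of the reaction, and the ethyl group is also unchanged. Two ring bonds break, C3-C8 and C6-O1, and they lie opposite each other in the ring. The other two ring bonds remain: C3-C6 rises to a double bond, and O1-C8 rises to a double bond. The ring is gone, and two molecules result. One is the alkene `[CH2:3]=[C:6](CC)CC#N`, in which C6 keeps the ethyl and cyanomethyl groups and C3 is a methylene end; this alkene contains no stereocentre. The other is `O=[C:8]=[O:1]`, in which C8 bears O1 and the exocyclic oxygen, each by a double bond. Geometries from B3LYP-D3(BJ)/def2-SVP; on them electronic energies in the gas phase, barriers from the reactant at its lowest located minimum. Between M06-2X/def2-TZVP and ωB97M-V/def2-TZVP this step's barrier moves by -0.7 kcal/mol: from 41.5 kcal/mol to 40.8 kcal/mol. The class's own record, 166 steps computed alike: a median move of -0.6 kcal/mol, eight of ten from -1.2 kcal/mol to 0.0 kcal/mol: this step lies inside that span. What to allow for on a next step of this class computed alike: 0.6 kcal/mol around the barrier at M06-2X/def2-TZVP with the class's median added, as in eight of ten or more of these steps. Tried on this step: 40.9 kcal/mol expected, 40.8 kcal/mol found at ωB97M-V/def2-TZVP: off by 0.1 kcal/mol, inside the allowance.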